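`COC(=O)c1cccc[c:8]1[O:4][C:2](C)=[S:9]>>COC(=O)c1cccc[c:8]1[S:9][C:2](C)=[O:4]`

`C[C:2](=[S:9])[O:4][c:8]1ccccc1[N+](=O)[O-]>>C[C:2]([S:9][c:8]1ccccc1[N+](=O)[O-])=[O:4]`

Each of the two reactions drawn here, read from left to right, is a 1,3 shift of an aryl group from oxygen to sulfur in O-aryl thiono compounds.

One change separates the two structures: the group on the benzene ring. The methoxycarbonyl member carries a methoxycarbonyl group, bound to the ring through its carbonyl carbon. The nitro member carries a nitro group, bound through nitrogen and drawn with a formal positive charge on nitrogen and a formal negative charge on one oxygen. Either group stands on the ring carbon next to C8, ortho to it. So the change is one ring position away from the reacting atoms, and the group itself is bonded to none of C8, O4, C2 or S9.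

Note the reactant skeleton, the same in both: ring carbon C8 carries O4, O4 is bound to C2, and C2 carries a methyl group and a double bond to S9.

Bond changes, the same in both members: C8-S9 forms and C8-O4 breaks. O4-C2 rises to a double bond, and C2-S9 drops to a single bond.

Each product is a thioester: C8 carries S9, S9 is bound to C2, and C2 carries the methyl group and a double bond to O4. The ortho group stands on its ring carbon as in the reactant.

For either member a barrier is the height above the reactant at its lowest located minimum; no lower barrier is named where the two lie within 1.0 kcal/mol; all barriers here are electronic energies from one level, B3LYP-D3(BJ)/def2-SVP; the geometries come from the gas phase for both media.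

In the gas phase, the methoxycarbonyl member has a barrier of 39.2 kcal/mol and the nitro member one of 36.5 kcal/mol, a gap of 2.7 kcal/mol with the nitro member as the lower.

The barriers in a conductor-like polarizable continuum model of toluene are 39.3 kcal/mol for the methoxycarbonyl member and 35.9 kcal/mol for the nitro member, a gap of 3.4 kcal/mol with the nitro member as the lower.

The change from the gas phase to the conductor-like model of toluene moves the methoxycarbonyl member's barrier by +0.1 kcal/mol and the nitro member's by -0.6 kcal/mol; with its sign, as the nitro member's barrier less the methoxycarbonyl member's, the gap reads -2.7 kcal/mol and then -3.4 kcal/mol: a move of 0.7 kcal/mol.

With 43 pairs of 48 reactions of this class counted, a gap moves by 0.1 kcal/mol in the median where a barrier moves by 0.1 kcal/mol (sizes alone), and by 0.2 kcal/mol or less in eight pairs of ten; where the gap is called in the gas phase, in 13 pairs, the order holds in the conductor-like model of toluene in 13, turns in none and is too close to call in none; this pair is one of those counted.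

As for a further pair of this class, the estimate of the gap in the conductor-like model of toluene is the gap in the gas phase, to within 0.2 kcal/mol in eight cases of ten; the barriers themselves move no further in this class: 0.1 kcal/mol in the median against 0.1 kcal/mol; what is counted is what the change of medium does to a pair's gap, not the error of the continuum model.

The gap of this pair moves by 0.7 kcal/mol, which lies beyond the 0.2 kcal/mol that covers eight cases of ten; the pair's order holds: the nitro member has the lower barrier in the gas phase and in the conductor-like model of toluene.

How often such an estimate holds was counted on some computed cases of the class; for further cases it may hold less often.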